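In the alkene `C[C:6](C)=[CH:3]C1OCCO1`, the double bond joins C6, which carries two methyl groups, to C3, which carries one hydrogen and a cyclic acetal group. The other reactant, `F[C:7]F`, is a carbene whose carbon C7 bears two fluorine atoms and no further substituent. The product as drawn is `C[C:6]1(C)[C:7](F)(F)[C@@H:3]1C1OCCO1`. As drawn, from left to right, this step is an addition of a singlet carbene to an alkene (cyclopropanation).

The acetal group is a five-membered ring of three carbons and two oxygens, and the ring carbon between the two oxygens is the one attached to the alkene. The two reactants combine into one molecule, and every atom of both appears in the product. Two bonds are new on the product side: C7-C6 forms and C7-C3 forms. C7 enters both of these bonds, while C6 and C3 each enter one. No bond is lost outright, and C6-C3 drops to a single bond. The product is a cyclopropane. C7 has four bonds in it, two to fluorine and two to carbon. C3 is drawn as a stereocentre, with four different substituents.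

Reaction energies are differences between the separate, relaxed molecules of the two sides; the two levels differ in how the energy is computed, not in the structures: the geometries are those of B3LYP-D3(BJ)/def2-SVP; all energies are electronic energies in the gas phase. For this step the calculation gives a reaction energy of -57.4 kcal/mol at B3LYP-D3(BJ)/def2-SVP and of -47.1 kcal/mol at B3LYP-D3(BJ)/def2-TZVP: a shift of +10.3 kcal/mol. Among the 134 steps counted for this class, the shift has a median of +9.4 kcal/mol, eight of ten from +8.7 kcal/mol to +10.1 kcal/mol; this step is among those counted and lies over that span. For a further step of this class, the estimate of the reaction energy at B3LYP-D3(BJ)/def2-TZVP is the value at B3LYP-D3(BJ)/def2-SVP plus 9.4 kcal/mol, give or take 0.7 kcal/mol (how far that span reaches from its median); what the margin covers is the shift's spread among the counted steps, not the error of either level. For this step the rule yields -57.4 kcal/mol plus 9.4 kcal/mol, that is -48.0 kcal/mol; at B3LYP-D3(BJ)/def2-TZVP the calculation gives -47.1 kcal/mol, 0.9 kcal/mol away, outside the margin.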